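What changes, bond by bond, in the step below, and how high is its barrier? In `N#CC[C:8]1(CC#N)[N:4]=[N:9][C:2]2(CCCC2)[S:3]1>>N#CC[C:8](CC#N)=[S+:3][C-:2]1CCCC1.[N:4]#[N:9]`, C8 bears two cyanomethyl groups, and C2 is a spiro carbon shared with a cyclopentane ring. As drawn, from left to right, this step is a loss of dinitrogen from a 2,5-dihydro-1,3,4-thiadiazole to a reactive thiocarbonyl ylide, which goes on to a thiirane in the Barton-Kellogg olefination. The five-membered ring of the reactant runs through C8, N4, N9, C2 and S3. N4 and N9 are joined by a double bond, and S3 links the two ring carbons. Each of these ring carbons has four bonds to other heavy atoms and carries no hydrogen: C8 is bonded to N4, S3 and the methylene carbons of its two side chains, while C2 is bonded to N9, S3 and two methylene carbons of the cyclopentane ring. The cyano groups stand one carbon away from C8, on those methylene carbons. The reactant carries no formal charges. In the step, two bonds break: C8-N4 and N9-C2. The five-membered ring opens at both of these bonds, and N4 and N9 make up the dinitrogen molecule, drawn with a triple bond. As drawn, no pair of atoms that was unbonded in the reactant becomes bonded. The new feature of the ylide `N#CC[C:8](CC#N)=[S+:3][C-:2]1CCCC1` is the double bond drawn between C8 and S3, with a formal positive charge on S3 and a formal negative charge on C2. Harmonic frequencies, geometries and energies all come from B3LYP-D3(BJ)/def2-SVP, gas phase; both barriers are heights above the reactant at its lowest located minimum; throughout this class one molecule passes through the saddle point. To the electronic barrier is added the change in zero-point energy, the energy that a molecule's vibrations keep even at absolute zero. On this step a correction of -2.7 kcal/mol links the electronic barrier, 30.9 kcal/mol, to the barrier with zero-point energy, 28.2 kcal/mol. A median correction of -2.5 kcal/mol comes from 36 counted steps of the class; the range -2.8 kcal/mol to -2.3 kcal/mol covers four of five; the step told here lies inside that range. The rule to carry over: electronic barrier less 2.5 kcal/mol gives the barrier with zero-point energy, within 0.3 kcal/mol for at least four in five counted steps. For this step the median correction gives 28.4 kcal/mol, the computed barrier 28.2 kcal/mol: a gap of 0.2 kcal/mol, inside the margin.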